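`C[Si](C)(C)[C@@:4]1(C)[CH2:5][C:3](=O)[O:2]1`

Two bonds have to break, C5-C4 and O2-C3, and in the same step C5-C3 rises to a double bond and C4-O2 rises to a double bond. The starting molecule, `C[Si](C)(C)[C@@:4]1(C)[CH2:5][C:3](=O)[O:2]1`, is a four-membered ring of O2, C3, C5 and C4, with a methyl group and a trimethylsilyl group on C4 and a carbonyl oxygen on C3. Taking that ring apart leaves two molecules: `C[C:4](=[O:2])[Si](C)(C)C`, which keeps C4 and O2, and `[CH2:5]=[C:3]=O`, which keeps C3 and C5.

What has to be known before any height for this step means anything? The level at which the structures were found, to begin with. The saddle point and the minima on both sides were optimised at B3LYP-D3(BJ)/def2-SVP in gas phase, and every other level named below is a single point on those geometries. Unless something else is named, an energy here is an electronic energy at B3LYP-D3(BJ)/def2-SVP in the gas phase, and a barrier is counted from the reactant at its lowest located minimum.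

That leaves questions open. What does each other level do to the barrier on these geometries? How high is the barrier at each of them? And where do the two sides of the step lie against each other?

A sceptic asks for the shifts before any height. Going from B3LYP-D3(BJ)/def2-SVP to ωB97M-V/def2-TZVP//B3LYP-D3(BJ)/def2-SVP, in electronic energy in the gas phase, raises the barrier, counted from the reactant at its lowest located minimum, by 5.0 kcal/mol. The same question goes to a further level. Going from B3LYP-D3(BJ)/def2-SVP to ωB97X-D/def2-TZVP//B3LYP-D3(BJ)/def2-SVP, in electronic energy in the gas phase, raises the barrier, counted from the reactant at its lowest located minimum, by 6.2 kcal/mol. Does the basis set count here? A further single point is the way to find out. Going from B3LYP-D3(BJ)/def2-SVP to ωB97X-D/6-311+G(d,p)//B3LYP-D3(BJ)/def2-SVP, in electronic energy in the gas phase, raises the barrier, counted from the reactant at its lowest located minimum, by 6.7 kcal/mol.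

A shift is only a difference, and a careful reader wants both of its ends. The starting figure is a barrier in electronic energy above the reactant at its lowest located minimum at B3LYP-D3(BJ)/def2-SVP in the gas phase that comes to 49.1 kcal/mol. In the same order of levels, the calculation next brings a barrier in electronic energy above the reactant at its lowest located minimum at ωB97M-V/def2-TZVP//B3LYP-D3(BJ)/def2-SVP in the gas phase that comes to 54.2 kcal/mol. Then comes a barrier in electronic energy above the reactant at its lowest located minimum at ωB97X-D/def2-TZVP//B3LYP-D3(BJ)/def2-SVP in the gas phase that comes to 55.4 kcal/mol. The remaining single point yields a barrier in electronic energy above the reactant at its lowest located minimum at ωB97X-D/6-311+G(d,p)//B3LYP-D3(BJ)/def2-SVP in the gas phase that comes to 55.9 kcal/mol.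

One matter is still untested: the two sides of the step, with the saddle point left out of the count. The answer begins with a reaction energy of 32.7 kcal/mol in electronic energy between the separate, relaxed molecules of the two sides at B3LYP-D3(BJ)/def2-SVP in the gas phase. Next stands a reaction energy of 33.0 kcal/mol in electronic energy between the separate, relaxed molecules of the two sides at ωB97M-V/def2-TZVP//B3LYP-D3(BJ)/def2-SVP in the gas phase. Then comes a reaction energy of 32.1 kcal/mol in electronic energy between the separate, relaxed molecules of the two sides at ωB97X-D/def2-TZVP//B3LYP-D3(BJ)/def2-SVP in the gas phase. The remaining single point yields a reaction energy of 32.6 kcal/mol in electronic energy between the separate, relaxed molecules of the two sides at ωB97X-D/6-311+G(d,p)//B3LYP-D3(BJ)/def2-SVP in the gas phase.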